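In `O=C1CC[N+:7](=[CH2:3])[N-:6]1.CC(C)[C:4]#[CH:8]>>CC(C)[C:4]1=[CH:8][N:6]2C(=O)CC[N:7]2[CH2:3]1`, a carbonyl group stands next to the formally negative nitrogen N6, the formally positive nitrogen N7 carries the methylene end C3, an isopropyl group sits on the alkyne carbon C4, and the alkyne carbon C8 bears a hydrogen. As drawn, from left to right, this step is a 1,3-dipolar cycloaddition of an azomethine imine to an alkyne. The left side holds two molecules. One of them, `[CH2:3]=[N+:7]1CCC(=O)[N-:6]1`, is a five-membered ring of two nitrogens and three carbons, with equal and opposite formal charges on its adjacent nitrogens and an exocyclic double bond. The other, `[CH:8]#[C:4]C(C)C`, is a terminal alkyne of five carbons. The right side holds one molecule, `CC(C)[C:4]1=[CH:8][N:6]2C(=O)CC[N:7]2[CH2:3]1`, with two five-membered rings that share a nitrogen-nitrogen bond, and it bears no formal charge. Two bonds form: C3-C4 joins the methylene end to the substituted alkyne carbon, and N6-C8 joins the anionic nitrogen to the terminal alkyne carbon. No connection between atoms is gone on the right: C3-N7 drops to a single bond, and C4-C8, a triple bond on the left, stands as a double bond. The new ring holds C3, C4, C8, N6 and N7. In it, C3 is a saturated methylene carbon and C8 is an alkene carbon bound to nitrogen. Both reaction energies are taken between the separate, relaxed molecules of the two sides, the reactant side's energy being taken off the product side's; energies, geometries and harmonic frequencies alike come from B3LYP-D3(BJ)/def2-SVP, gas phase; in this class two molecules become one. A correction of +4.6 kcal/mol leads from this step's reaction energy of -60.4 kcal/mol in electronic energy to -55.8 kcal/mol with zero-point energy. Zero-point energy is what vibrations hold even at absolute zero; two molecules end as one, so free motion has turned into further vibrations, and the product side holds more zero-point energy. Across all classes, over 22,029 computed steps in which two molecules become one (none larger than 28 non-hydrogen atoms), +4.5 kcal/mol is the median correction, and from +3.4 kcal/mol to +5.6 kcal/mol lie four in five; without a class to go by, the estimate is the electronic reaction energy plus 4.5 kcal/mol, give or take 1.1 kcal/mol. That margin comes from the classes counted, most of them cycloadditions, and holds less often outside them. Among 137 counted steps of this class the median correction is +4.4 kcal/mol; +4.0 kcal/mol to +4.7 kcal/mol holds four in five; this step's own correction lies inside that range. The finer rule puts the reaction energy with zero-point energy of a further step of the class at its electronic reaction energy plus 4.4 kcal/mol, margin 0.4 kcal/mol, as far as that range reaches from the median; what the margin covers is the correction's spread, not the error of a reaction energy. For this step the count of molecules alone leads to -55.9 kcal/mol, the calculation to -55.8 kcal/mol: a gap of 0.1 kcal/mol, inside the count's margin of 1.1 kcal/mol. The class's rule, worked likewise: -60.4 kcal/mol plus 4.4 kcal/mol gives -56.0 kcal/mol, 0.2 kcal/mol from the computed -55.8 kcal/mol, inside the class's margin of 0.4 kcal/mol; here the coarser rule comes nearer.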